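The 4-methylphenyl member: `Cc1ccc([CH2:8][CH2:7][Se@@:5](C)=[O:2])cc1>>Cc1ccc([CH:8]=[CH2:7])cc1.C[Se:5][OH:2]`

The acetamido member: `CC(=O)N[CH2:8][CH2:7][Se@@:5](C)=[O:2]>>CC(=O)N[CH:8]=[CH2:7].C[Se:5][OH:2]`

Read from left to right, both reactions drawn here are of one class: each is a selenoxide syn elimination.

Both members start from a selenoxide with the same reacting core: Se5 bears a methyl group, O2 and the methylene carbon C7, and C7 is joined to C8, which carries H8. In both, H8 passes from C8 to O2 in a single step: the H8-O2 bond forms, the H8-C8 bond breaks, and the C7-Se5 bond breaks. The C8-C7 bond rises to a double bond, and the Se5-O2 bond drops to a single bond. The two reactions differ in one group, the one on C8. In the 4-methylphenyl member, C8 is bonded to a carbon of a benzene ring that carries a methyl group at the para position. In the acetamido member, C8 is bonded to the nitrogen of an amide, and that nitrogen also bears a hydrogen and an acetyl group. The changed group therefore sits directly on a reacting atom, one that loses its bond to H8 and ends in the new double bond. The 4-methylphenyl member gives the alkene `[CH2:7]=[CH:8]c1ccc(C)cc1`, and the acetamido member gives the alkene `[CH2:7]=[CH:8]NC(C)=O`, with the group still on C8. The second product of both is the selenenic acid `C[Se:5][OH:2]`, in which Se5 is bonded to the methyl group and to O2, and O2 to H8.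

A gap is called only where it is larger than 1.0 kcal/mol; the level and the medium stay the same throughout: B3LYP-D3(BJ)/def2-SVP, in the gas phase; a barrier means, for both members, the height above the reactant at its lowest located minimum; the geometries come from B3LYP-D3(BJ)/def2-SVP for both kinds of energy, the harmonic frequencies from the same level; for the free energies every molecule counts as an ideal gas at 1 atm and 298.15 K.

The 4-methylphenyl member's barrier stands at 19.6 kcal/mol and the acetamido member's at 22.0 kcal/mol in electronic energy: the two lie 2.4 kcal/mol apart, and the 4-methylphenyl member has the lower barrier.

The barriers in free energy are 14.5 kcal/mol for the 4-methylphenyl member and 18.0 kcal/mol for the acetamido member; the 4-methylphenyl member's is the lower by 3.5 kcal/mol.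

Going from electronic energy to free energy, the barrier of the 4-methylphenyl member moves by -5.1 kcal/mol, that of the acetamido member by -4.0 kcal/mol; the gap between the two, counted as the acetamido member's barrier less the 4-methylphenyl member's, changes from +2.4 kcal/mol to +3.5 kcal/mol, by 1.1 kcal/mol.

Across 76 counted pairs of 74 reactions in this class, by size, the median move is 3.9 kcal/mol for a barrier and 0.4 kcal/mol for a gap, and eight gaps of ten move by 0.9 kcal/mol or less; taken over the 50 pairs whose gap is called in electronic energy: the same order in free energy in 40, the other order in 1, too close to call in 9; this pair is one of those counted.

Turning to a further pair of the class, what the gap is in electronic energy serves as the estimate in free energy, and eight of ten stay within 0.9 kcal/mol of that; the barriers themselves move at least twice as far: 3.9 kcal/mol in the median against 0.4 kcal/mol; what is counted is what the change of the kind of energy does to a pair's gap, not the error of the harmonic treatment.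

This pair's own move of the gap, 1.1 kcal/mol, lies beyond the 0.9 kcal/mol that covers eight cases of ten; and the order stands: the lower barrier is the 4-methylphenyl member's in electronic energy and in free energy.

How often such an estimate holds was counted on some computed cases of the class; for further cases it may hold less often.

Outside that comparison, on the same geometries, the more reliable ωB97M-V/def2-TZVP gives electronic barriers of 25.8 kcal/mol for the 4-methylphenyl member and 30.0 kcal/mol for the acetamido member.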